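Two new bonds have to be made in `CC(=O)[C:4]#[N+:8][N-:1]C.CCN(C)[C:2]#[N:6]>>CCN(C)[c:2]1[n:1](C)[n:8][c:4](C(C)=O)[n:6]1`: C4-N6 and N1-C2. Each joins an atom of the nitrile imine to an atom of the cyano group, and nothing breaks outright as drawn. The nitrile imine is a chain of three atoms, C4, N8 and N1. C4 carries the acetyl group and is triply bonded to N8, which has the formal positive charge. N8 is singly bonded to N1, which has the formal negative charge and bears a methyl group. In the partner, C2 carries the ethylmethylamino group and is triply bonded to N6, an atom with no substituent. C4 and N1 are the two ends of the chain, and C2 and N6 are the two ends of the cyano group, so the new links close a ring. In the drawn product, C2, N1, N8, C4 and N6 make up a ring of five atoms, and no formal charge remains. C4-N8 and N6-C2, both drawn triple in the reactants, are now ring bonds, and N8-N1 lies in the ring as well. The acetyl group stays on C4, the ethylmethylamino group stays on C2, and the methyl group stays on N1. As drawn, from left to right, this step is a 1,3-dipolar cycloaddition of a nitrile imine to a cyano group.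

Here the level is B3LYP-D3(BJ)/def2-SVP in the gas phase, energies are told in electronic energy and a barrier is measured from the complex of the two partners, save where something else is named. Bond orders are Wiberg bond orders in the IAO basis. Where on the path does the transition state lie? The transition state is reached at 17% of the stretch of the path in which the bonds change. The atom pairs to watch are C4 with N6 and N1 with C2: at 17% of the stretch of the path in which the bonds change, the electronic energy at B3LYP-D3(BJ)/def2-SVP in the gas phase is 10.7 kcal/mol above the complex of the two partners, with C4-N6 at 1.98 Å (bond order 0.33), N1-C2 at 2.74 Å (0.08). The climb to the transition state comes out as a 10.7 kcal/mol barrier above the complex of the two partners, in electronic energy at B3LYP-D3(BJ)/def2-SVP in the gas phase. The same climb stands as a 13.7 kcal/mol barrier above the complex of the two partners, in electronic energy at ωB97M-V/def2-TZVP//B3LYP-D3(BJ)/def2-SVP in the gas phase. How far have the two forming bonds come at the transition state? The two forming bonds have made 16% of their change in bond order at the transition state, on average: by that measure (under 40% early, over 60% late) it is early; where it lies on the way, in per cent of the stretch, is another measure. Which of the two has come further there? At the transition state, N1-C2 is less advanced than C4-N6. Do the two bonds change together, or one after the other? Along the path N1-C2 lags behind C4-N6. The calculation places the midpoints of the two changes as follows: C4-N6 reaches half of its change at 29% of the stretch of the path in which the bonds change, and N1-C2 reaches half of its change at 73% of that stretch. Along the path the bonds change in one stage.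

The atoms N1 and C2 now come into view once more, beside C4 and N6: at 76% of the stretch of the path in which the bonds change, the electronic energy at B3LYP-D3(BJ)/def2-SVP in the gas phase is 25.5 kcal/mol below the complex of the two partners, with C4-N6 at 1.39 Å (bond order 1.13), N1-C2 at 1.94 Å (0.65). The path goes on beyond the point at 76% of that stretch: the energy there is still 48.0 kcal/mol above the minimum at the product end of the path. The calculation finds a reaction energy of -73.5 kcal/mol between the minima at the two ends of the path, in electronic energy at B3LYP-D3(BJ)/def2-SVP in the gas phase.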